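What the forecaster could see was the drawn reaction `C[CH:7]([CH:3]=O)[CH2:2][O:9]N>>C[CH:7]=[CH2:2].N[O:9][CH:3]=O`, the list of bonds that change, and the method and medium for which an estimate was asked. What it could not see was any energy, distance or bond order from the calculation. The structures alone say this much. In `C[CH:7]([CH:3]=O)[CH2:2][O:9]N` the carbon C7 carries a methyl group, the formyl carbon C3 and the methylene carbon C2, and C2 is joined to O9, which bears an amino group. The products are `[CH2:2]=[CH:7]C` and `N[O:9][CH:3]=O`. To get there, C7-C3 breaks, C2-O9 breaks, C3-O9 forms, and C7-C2 rises to a double bond. The reacting atoms C7, C2, O9 and C3 form a ring of four atoms at the transition state.

The forecaster reasoned that a closed loop of this size would be an unfavourable arrangement geometrically and electronically, and that the barrier should therefore be high. It thought that some relief could come from the formyl carbon, to which the oxygen might begin to bond in the manner of a nucleophilic addition. The forecaster argued that the amino group would make the lone pairs of that oxygen more available. It reasoned that the methyl group should stabilise the developing alkene. Even so, the forecaster judged that giving up a strong carbon-carbon bond and a carbon-oxygen single bond in such a loop would keep the gas-phase barrier high. On geometry, the forecaster expected the bond from C2 to O9 to be stretched though still partly intact, since the new bond to oxygen would have to form as this one leaves. It expected the bond from C7 to C3 to be the more extended of the two, because the migrating formyl carbon should be largely detached before the oxygen captures it. With both breaking bonds stretched and the new one partly made, the forecaster pictured a transition state that would lie midway along the path.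

Turning to the calculation, the path runs in one stage, and the saddle point has a single imaginary frequency of 719i cm-1. For the carbon-carbon bond, the optimised structures show C7-C3 measuring 1.51 Å at the reactant end of the path and C7-C3 measuring 1.93 Å at the transition state. On this distance, the forecast of 2.05 Å for C7-C3 is 0.12 Å longer than the calculated value and counts as a hit. The carbon-oxygen bond that is given up goes from C2-O9 measuring 1.41 Å at the reactant end of the path to C2-O9 measuring 1.96 Å at the transition state. The forecast of 1.95 Å for C2-O9 is 0.01 Å shorter than the calculated value and counts as a hit. The new bond appears with C3-O9 measuring 1.62 Å, to be set beside C3-O9 measuring 1.34 Å at the product end of the path.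

The height of the saddle point needs a convention: energies are given in electronic energy at ωB97M-V/def2-TZVP//B3LYP-D3(BJ)/def2-SVP in the gas phase, unless something else is named, and a barrier is counted from the minimum at the reactant end of the path. Two other treatments of the same geometries yield a 57.7 kcal/mol barrier in electronic energy above the minimum at the reactant end of the path at B3LYP-D3(BJ)/def2-SVP in the gas phase and a 63.5 kcal/mol barrier in electronic energy above the minimum at the reactant end of the path at M06-2X/def2-TZVP//B3LYP-D3(BJ)/def2-SVP in the gas phase. The reference value is a 61.7 kcal/mol barrier in electronic energy above the minimum at the reactant end of the path at ωB97M-V/def2-TZVP//B3LYP-D3(BJ)/def2-SVP in the gas phase. As to that height, the blind forecast of 50.0 kcal/mol for the barrier in electronic energy above the minimum at the reactant end of the path at ωB97M-V/def2-TZVP//B3LYP-D3(BJ)/def2-SVP in the gas phase lies 11.7 kcal/mol under the calculated value. The two ends of the path are separated by a reaction energy in electronic energy between the minima at the two ends of the path at ωB97M-V/def2-TZVP//B3LYP-D3(BJ)/def2-SVP in the gas phase that comes to 3.7 kcal/mol.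

There remains the question of where along the path the saddle point lies. For what follows, the bond orders are of Wiberg's kind, in the IAO basis and the charges are IAO charges, at B3LYP-D3(BJ)/def2-SVP. Bond by bond, C3-O9 has made 57% of its change in bond order at the transition state, C7-C3 has made 52% of its change in bond order, and C2-O9 has made 65% of its change in bond order. The guess that C7-C3 would be the more extended breaking bond does not hold, since C2-O9 has stretched more and is further broken. The analysis also finds that on average the three forming and breaking bonds stand at 58% of their change in bond order, with a synchronicity of 0.94 at the transition state. Regarding the position of the saddle point, the blind forecast that the transition state would be central holds: this is a central transition state.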